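`COC[C:1]1=[C:5](C)[CH2:9][S:6](=O)(=O)[CH2:3]1>>COC[C:1]([C:5](C)=[CH2:9])=[CH2:3].O=[S:6]=O`

`CO[C:1]1=[C:5](C)[CH2:9][S:6](=O)(=O)[CH2:3]1>>CO[C:1]([C:5](C)=[CH2:9])=[CH2:3].O=[S:6]=O`

Each of the two reactions drawn here, read from left to right, is a cheletropic loss of sulfur dioxide from a 3-sulfolene to a diene.

One swap separates the two drawings: the methoxymethyl member has a methoxymethyl group on C1, and the methoxy member has a methoxy group on that same atom. So in the methoxymethyl member a methylene carbon stands between C1 and the ether oxygen, while in the methoxy member that oxygen is bonded straight to C1. Each reactant is a five-membered ring of one sulfur and four carbons, with two oxygens double-bonded to the sulfur. Going round the ring: S6, C3, C1, C5, C9, back to S6. The ring double bond is C1-C5, C5 carries a methyl group, and C3 and C9 are the methylene carbons on either side of the sulfur. Same bond changes in both reactions: C9-S6 and C3-S6 break, and S6 leaves with its two oxygens as sulfur dioxide. C9-C5 and C1-C3 each rise to a double bond, and C5-C1 drops to a single bond. Note the position: the changed group stands on C1, next to C3, which loses its bond to S6. The other product is the open-chain diene, still with the methyl on C5 and the changed group on C1.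

The kind of energy and the level stay the same throughout: electronic energy, at B3LYP-D3(BJ)/def2-SVP; a barrier means, for both members, the height above the reactant at its lowest located minimum; both media use one set of geometries, optimised in the gas phase; at 1.0 kcal/mol or less a gap counts as too close to call.

The methoxymethyl member's barrier stands at 21.9 kcal/mol and the methoxy member's at 17.9 kcal/mol in the gas phase: the methoxy member has the lower barrier, by 4.0 kcal/mol.

The methoxymethyl member comes to a barrier of 22.9 kcal/mol in a conductor-like polarizable continuum model of toluene, the methoxy member to one of 18.1 kcal/mol, a gap of 4.8 kcal/mol with the methoxy member as the lower.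

The methoxymethyl member's barrier moves by +1.0 kcal/mol from the gas phase to the conductor-like model of toluene, the methoxy member's by +0.2 kcal/mol; with its sign, as the methoxy member's barrier less the methoxymethyl member's, the gap reads -4.0 kcal/mol and then -4.8 kcal/mol: a move of 0.8 kcal/mol.

Taking the counted pairs of the class together, 397 pairs of 293 reactions, the same change of medium moves a barrier by 0.6 kcal/mol in the median and a pair's gap by 0.4 kcal/mol, sizes without sign; eight of ten gaps move by 0.8 kcal/mol or less; 225 of the pairs have a gap that is called in the gas phase: in the conductor-like model of toluene the order is kept in 197 of these, turned round in none and too close to call in 28; this pair is among those counted.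

As for a further pair of this class, what the gap is in the gas phase serves as the estimate in the conductor-like model of toluene, and eight of ten stay within 0.8 kcal/mol of that; against a gap's 0.4 kcal/mol, a barrier's own median move is 0.6 kcal/mol: more, but not twice as much; how true the continuum model is lies outside these numbers.

With 0.8 kcal/mol, the move of this pair's gap lies within the allowance of 0.8 kcal/mol; the methoxy member has the lower barrier in the gas phase and in the conductor-like model of toluene alike: the order holds.

How often such an estimate holds was counted on some computed cases of the class; for further cases it may hold less often.

Outside that comparison, on the same geometries, the more reliable ωB97M-V/def2-TZVP gives gas-phase barriers of 36.1 kcal/mol for the methoxymethyl member and 31.4 kcal/mol for the methoxy member.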